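`C[C:3]1=[CH:5]C[CH:8]=[CH:2]1.C1COC([CH:1]=[O:6])O1>>C[C:3]1=[CH:2][C@H:8]2C[C@@H:5]1[O:6][C@@H:1]2C1OCCO1`

`C[C:3]1=[CH:5]C[CH:8]=[CH:2]1.FC(F)[CH:1]=[O:6]>>C[C:3]1=[CH:2][C@@H:8]2C[C@H:5]1[O:6][C@H:1]2C(F)F`

Taken from left to right as drawn, each of the two reactions is a hetero-Diels-Alder reaction of a diene with a heterodienophile.

Both reactions have the same ring on the left-hand side, a methyl-substituted cyclopentadiene with five ring carbons, in which C3, bearing the methyl group, is double-bonded to C5, and C2 is double-bonded to C8. Beside it stands an aldehyde, whose carbon C1 is double-bonded to the oxygen O6. In the 1,3-dioxolan-2-yl member, this aldehyde carries a 1,3-dioxolan-2-yl group on C1; in the difluoromethyl member, it carries a difluoromethyl group there. The right-hand side of each reaction is one bicyclic molecule. It has two bonds that the left-hand side lacks: C8-C1 and C5-O6. These close a six-membered ring of C8, C2, C3, C5, O6 and C1, bridged by the methylene carbon between C5 and C8. The double bonds C3-C5, C8-C2 and C1-O6 are gone: each drops to a single bond. C2-C3 rises to a double bond. The group that differs between the members sits directly on C1, an atom whose bonds change. On the left-hand side, it stands on the aldehyde carbon; on the right-hand side, it stands on a ring atom, next to C8 and O6.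

Both reaction energies are defined alike: the difference between the separate, relaxed molecules of the two sides, with the left-hand side subtracted; lower means more negative or less positive, and a lower member is named only where the two differ by more than 1.0 kcal/mol; structures are not part of the comparison: reactants and products are those of B3LYP-D3(BJ)/def2-SVP, and so are the harmonic frequencies; neither the level nor the medium changes: each number is a reaction energy at B3LYP-D3(BJ)/def2-SVP in the gas phase; zero-point correction means adding, for each molecule, the energy that its harmonic vibrations keep at absolute zero.

For the reaction energy in electronic energy the calculation returns -16.6 kcal/mol for the 1,3-dioxolan-2-yl member and -18.5 kcal/mol for the difluoromethyl member, so that the difluoromethyl member lies 1.9 kcal/mol lower.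

Taken in the zero-point-corrected energy, the reaction energy is -11.3 kcal/mol in the 1,3-dioxolan-2-yl member's case and -13.1 kcal/mol in the difluoromethyl member's; the difference comes to 1.8 kcal/mol, and the lower value belongs to the difluoromethyl member.

The difluoromethyl member's reaction energy less the 1,3-dioxolan-2-yl member's equals the energy of an exchange on paper, in which the difluoromethyl member's reaction runs forwards and the 1,3-dioxolan-2-yl member's backwards.

On going from electronic energy to the zero-point-corrected energy the reaction energy of the 1,3-dioxolan-2-yl member shifts by +5.3 kcal/mol, the one of the difluoromethyl member by +5.4 kcal/mol; the difference was -1.9 kcal/mol and becomes -1.8 kcal/mol: a change of 0.1 kcal/mol.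

The count for this class covers 1,373 pairs built from 1,245 reactions: by size, reaction energies shift by 5.4 kcal/mol in the median and differences change by 0.2 kcal/mol; eight in ten differences change by no more than 0.4 kcal/mol; a lower member is named in electronic energy in 977 pairs; in the zero-point-corrected energy that member stays lower in 948, gives way in none, and the call is too close in 29; this pair is one of the pairs counted for the class.

For one more pair from the class, carry the difference in electronic energy over unchanged; eight times out of ten the difference in the zero-point-corrected energy lies within 0.4 kcal/mol of that; the ranking is kept in 948 of 977 ranked pairs; one reaction energy alone shifts by 5.4 kcal/mol in the median, at least double the 0.2 kcal/mol of a difference; what is measured is the change of the kind of energy, not the error of the harmonic treatment.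

Carried over unchanged, this pair's difference would be off by 0.1 kcal/mol, within the 0.4 kcal/mol allowed; the ranking is the same both times: the difluoromethyl member lies lower in electronic energy and in the zero-point-corrected energy.

How often such an estimate holds was counted on some computed cases of the class; for further cases it may hold less often.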